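`CC(=O)c1ccc([C:9]2=[CH:2][C@@H:5]3O[C@H:7]2[CH:4]=[CH:6]3)cc1`

Look at what sits on the reacting atoms. C9 carries a phenyl ring with an acetyl group para to it, and its neighbour C2 carries a single hydrogen. C5 and C7 are the bridgeheads, joined through the ring oxygen, and C4 and C6 make up the second double bond. Here is the step as drawn: `CC(=O)c1ccc([C:9]2=[CH:2][C@@H:5]3O[C@H:7]2[CH:4]=[CH:6]3)cc1>>CC(=O)c1ccc([C:9]#[CH:2])cc1.o1[cH:5][cH:6][cH:4][cH:7]1`. As drawn, from left to right, this step is a retro-Diels-Alder loss of an alkyne from a 7-oxanorbornadiene to a furan.

What has to change? C5-C2 breaks and C7-C9 breaks. C9-C2 goes from a double to a triple bond. C5-C6 and C4-C7 each rise to a double bond, and C6-C4 drops to a single bond.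

From the structures one would expect two sigma bonds to give way to a net two new pi bonds, and that trade should cost energy. The forecaster reasoned that the opening of the bicyclic skeleton and the return of the furan ring should repay part of that cost. It reasoned that furan as the diene would still leave the step uphill overall. The forecaster argued that the aryl group on C9 should gain conjugation with the linear alkyne, and that the para acetyl group should extend it. The forecaster pictured both sigma bonds breaking in one pericyclic event, and it thought that the energy stored in the skeleton should ease the climb.

How high is the saddle point? To keep the energies straight, note that what follows is electronic energy at ωB97M-V/def2-TZVP on geometries from B3LYP-D3(BJ)/def2-SVP in the gas phase wherever nothing else is named, with each barrier counted from the reactant at its lowest located minimum. The calculation gives a 42.0 kcal/mol barrier in electronic energy above the reactant at its lowest located minimum at ωB97M-V/def2-TZVP//B3LYP-D3(BJ)/def2-SVP in the gas phase. On this height, the blind forecast of 32.0 kcal/mol for the barrier in electronic energy above the reactant at its lowest located minimum at ωB97M-V/def2-TZVP//B3LYP-D3(BJ)/def2-SVP in the gas phase lies 10.0 kcal/mol under the calculated value.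

That is the bare electronic number, and you can quote others for the same saddle point. The first step away from it brings a 39.1 kcal/mol barrier in electronic energy with zero-point energy above the reactant at its lowest located minimum at ωB97M-V/def2-TZVP//B3LYP-D3(BJ)/def2-SVP in the gas phase. Next comes a 39.8 kcal/mol barrier in enthalpy above the reactant at its lowest located minimum at ωB97M-V/def2-TZVP//B3LYP-D3(BJ)/def2-SVP in the gas phase. And free energy? Here you meet a 37.9 kcal/mol barrier in free energy (harmonic, 1 atm) above the reactant at its lowest located minimum at ωB97M-V/def2-TZVP//B3LYP-D3(BJ)/def2-SVP in the gas phase. A different treatment of the low modes yields a 38.3 kcal/mol barrier in free energy (low modes after Grimme, 1 atm) above the reactant at its lowest located minimum at ωB97M-V/def2-TZVP//B3LYP-D3(BJ)/def2-SVP in the gas phase.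

A standard state is the reference concentration or pressure to which a free energy refers, and for dissolved species that reference is a fixed molar concentration instead of a fixed gas pressure. At that molar reference the harmonic treatment stands at a 37.9 kcal/mol barrier in free energy (harmonic, 1 M) above the reactant at its lowest located minimum at ωB97M-V/def2-TZVP//B3LYP-D3(BJ)/def2-SVP in the gas phase. The Grimme treatment there stands at a 38.3 kcal/mol barrier in free energy (low modes after Grimme, 1 M) above the reactant at its lowest located minimum at ωB97M-V/def2-TZVP//B3LYP-D3(BJ)/def2-SVP in the gas phase.

Now keep the geometries and change the method. On the geometries optimised at B3LYP-D3(BJ)/def2-SVP, the saddle point's and those of the minima on both sides, the barrier in electronic energy above the reactant at its lowest located minimum in the gas phase comes to 34.4 kcal/mol at B3LYP-D3(BJ)/def2-SVP, 35.5 kcal/mol at B3LYP-D3(BJ)/6-31G(d), 37.6 kcal/mol at M06-2X/def2-TZVP, 41.0 kcal/mol at ωB97X-D/def2-TZVP and 42.0 kcal/mol at ωB97M-V/def2-TZVP. Take the comparisons one at a time. In electronic energy in the gas phase, the change from B3LYP-D3(BJ)/def2-SVP to B3LYP-D3(BJ)/6-31G(d)//B3LYP-D3(BJ)/def2-SVP raises the barrier, counted from the reactant at its lowest located minimum, by 1.1 kcal/mol. Likewise, in electronic energy in the gas phase, the change from B3LYP-D3(BJ)/def2-SVP to M06-2X/def2-TZVP//B3LYP-D3(BJ)/def2-SVP raises the barrier, counted from the reactant at its lowest located minimum, by 3.2 kcal/mol. A third case: in electronic energy in the gas phase, the change from B3LYP-D3(BJ)/def2-SVP to ωB97X-D/def2-TZVP//B3LYP-D3(BJ)/def2-SVP raises the barrier, counted from the reactant at its lowest located minimum, by 6.6 kcal/mol.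

What does a surrounding continuum do? Going from the gas phase to a conductor-like polarizable continuum model of toluene at B3LYP-D3(BJ)/def2-SVP, in electronic energy, moves the barrier, counted from the reactant at its lowest located minimum, by 0.4 kcal/mol, which counts as about the same. Then, going from the gas phase to the SMD (solvation model based on density) continuum model of toluene at B3LYP-D3(BJ)/def2-SVP, in electronic energy, moves the barrier, counted from the reactant at its lowest located minimum, by 0.7 kcal/mol, which counts as about the same. One further medium remains: going from the gas phase to a conductor-like polarizable continuum model of acetonitrile at B3LYP-D3(BJ)/def2-SVP, in electronic energy, moves the barrier, counted from the reactant at its lowest located minimum, by 0.7 kcal/mol, which counts as about the same.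

Where does the step lead? The path ends with an 8.7 kcal/mol reaction energy in electronic energy between the minima at the two ends of the path at ωB97M-V/def2-TZVP//B3LYP-D3(BJ)/def2-SVP in the gas phase. The geometry's own level gives a 5.2 kcal/mol reaction energy in electronic energy between the minima at the two ends of the path at B3LYP-D3(BJ)/def2-SVP in the gas phase. The separate molecules give a 14.4 kcal/mol reaction energy in electronic energy between the separate, relaxed molecules of the two sides at ωB97M-V/def2-TZVP//B3LYP-D3(BJ)/def2-SVP in the gas phase. The blind forecast of 14.0 kcal/mol for the reaction energy in electronic energy between the separate, relaxed molecules of the two sides at ωB97M-V/def2-TZVP//B3LYP-D3(BJ)/def2-SVP in the gas phase lies 0.4 kcal/mol under the calculated value and counts as a hit.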